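`C[Si](C)(C)[C-:5]([CH:6]=[CH2:2])[N+:9](C)=[CH2:8]`

If the one group on C5 is exchanged, trimethylsilyl for chloro, what becomes of the barrier to closing a ring at a bond that C5 is no part of?

The trimethylsilyl member runs `C[Si](C)(C)[C-:5]([CH:6]=[CH2:2])[N+:9](C)=[CH2:8]>>C[Si](C)(C)[C:5]1=[CH:6][CH2:2][CH2:8][N:9]1C`, and the chloro member runs `C[N+:9]([C-:5](Cl)[CH:6]=[CH2:2])=[CH2:8]>>C[N:9]1[C:5](Cl)=[CH:6][CH2:2][CH2:8]1`. Before any energy comes in, the drawings have to be read with care. In both, C5 carries the group and is bonded to C6 and to N9, while C6 is bonded to C2 and N9 to C8. The two ends of this chain meet: C8-C2 forms. N9-C8 drops to a single bond, C6-C2 drops to a single bond, and C5-C6 rises to a double bond. So the exchanged group stands on neither end of the new bond, yet it stands on an atom of a bond that changes. Each product holds a five-membered ring, with the group on the ring carbon bonded to N9.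

Three things have to be known, and the drawings settle none of them. How high is each barrier? Does the distance between C8 and C2 at the saddle point differ between the members? Where does each step end?

The level is ωB97M-V/def2-TZVP//B3LYP-D3(BJ)/def2-SVP in the gas phase and the energies are given in electronic energy, unless something else is named; a barrier is counted from the reactant at its lowest located minimum. For the exchange on C5, going from the trimethylsilyl member to the chloro member raises the barrier in electronic energy above the reactant at its lowest located minimum at ωB97M-V/def2-TZVP//B3LYP-D3(BJ)/def2-SVP in the gas phase by 1.7 kcal/mol, from 8.5 kcal/mol to 10.2 kcal/mol.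

A sceptic still wants to see the structures at the top of each barrier. By bond order is meant the Wiberg bond order in the IAO basis, at B3LYP-D3(BJ)/def2-SVP. The bond to inspect is the one that forms, C8-C2, and the measure is plain distance. In the optimised structures, C8-C2 at the transition state of the trimethylsilyl member, 2.44 Å, and that bond at the transition state of the chloro member, 2.47 Å, are about the same. How far along its path does each saddle point stand, then? In the calculation, the transition state is early in both members.

The other side of each barrier is still open: what separates each open chain from its ring? For the two whole steps, the reaction energy in electronic energy between the separate, relaxed molecules of the two sides at ωB97M-V/def2-TZVP//B3LYP-D3(BJ)/def2-SVP in the gas phase for the chloro member, -45.3 kcal/mol, is higher than that for the trimethylsilyl member, -47.3 kcal/mol.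

A last question tests the barrier gap itself: what do the two barriers come to with the method that supplied the geometries? With that method, the barrier in electronic energy above the reactant at its lowest located minimum at B3LYP-D3(BJ)/def2-SVP in the gas phase for the chloro member, 12.1 kcal/mol, is higher than that for the trimethylsilyl member, 9.2 kcal/mol.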